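Student: What should I look at first in this step between the aldehyde and the proline enamine?

Tutor: Start with one pointed question. At the transition state, which oxygen is closer to the acid's proton: the acid's own, or the aldehyde's? To answer that, begin with the drawing: `COc1cc(-c2cccc3c2N(C)CC3)c([CH:11]=[O:10])cc1OC.O=[C:9]([C@@H]1CCC[N:3]1[C:8]1=[CH:6]CCCC1)[OH:7]>>COc1cc(-c2cccc3c2N(C)CC3)c([C@H:11]([OH:10])[C@@H:6]2CCCC/[C:8]2=[N+:3]2/CCC[C@H]2[C:9](=O)[O-:7])cc1OC`

The drawing shows an addition of a proline enamine to an aldehyde.

Compare the two sides atom by atom. The substrate carries the aldehyde carbon C11, which holds O10 and one hydrogen. C11 stands on an aromatic ring with two methoxy groups, and the neighbouring ring carbon carries a second aryl group. In the enamine, C6 and C8 are doubly bonded within the cyclohexene ring, and C8 is bonded to N3 of the proline ring. The carbon next to N3 carries the acid group, where C9 holds O7, and O7 holds H7.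

In the product, C11-C6 is a new bond, O10-H7 is a new bond, and H7-O7 is lost. So two bonds form and one breaks. The drawing also shows C8-C6 dropping to a single bond, N3-C8 rising to a double bond, and C11-O10 dropping to a single bond. N3 is formally positive in the product, and O7 is formally negative.

How short is the new carbon-carbon contact at the saddle point? The transition state has a C11-C6 distance of 1.97 Å at the transition state, and the product has a C11-C6 distance of 1.57 Å at the product end of the path.

Now for H7. The reactant has an H7-O7 distance of 0.98 Å at the reactant end of the path. At the saddle point, O10-H7 at the transition state, 1.43 Å, is longer than H7-O7, 1.06 Å. The product has an O10-H7 distance of 0.98 Å at the product end of the path.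

How far has each bond changed? Here, the Wiberg bond orders come from GFN2-xTB. For the three bonds that form or break, the transition state shows C11-C6 with a bond order of 0.43 at the transition state, O10-H7 with a bond order of 0.20 and H7-O7 with a bond order of 0.62.

What about the enamine unit? The transition state has C8-C6 with a bond order of 1.32 and N3-C8 with a bond order of 1.36.

And the two carbon-oxygen bonds? The transition state has C11-O10 with a bond order of 1.40 and O7-C9 with a bond order of 1.25.

How high is this saddle point?

OrbMol v2, a neural network potential, gave the geometries and energies.

Read free energy (298 K, 1 atm, low modes after Grimme), gas phase, counted from the complex of the two partners, save where noted.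

The calculation gives a 15.0 kcal/mol barrier. Only one starting conformer was followed.

And where does the step finish? For the step as drawn, the computed value is a -1.2 kcal/mol reaction energy between the minima at the two ends of the path. The potential was trained to reproduce ωB97M-V/def2-TZVPD results. To match DFT on steps of this kind, the energy of the saddle point was lowered by three tenths of a kcal/mol.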